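At the reactant end of the path I have two separate molecules on the page and no new bond between them. One is the nitrone `C=[N+]([O-])c1ccccc1`, with a phenyl ring on nitrogen. The other is the alkyne `C#Cc1ccoc1`, a terminal triple bond on a furan ring. With labels on the reacting atoms, the reaction as drawn is `c1ccc([N+:8](=[CH2:9])[O-:7])cc1.c1cc([C:6]#[CH:2])co1>>c1ccc([N:8]2[CH2:9][CH:2]=[C:6](c3ccoc3)[O:7]2)cc1`. As drawn, from left to right, this step is a 1,3-dipolar cycloaddition of a nitrone to an alkyne.

Now the atoms. N8 carries the phenyl ring, the oxygen O7 with its negative charge, and a double bond to the methylene carbon C9; N8 bears the positive charge. C2 is the alkyne end with the hydrogen on it, and C6 is the alkyne carbon joined to the furan ring. Two bonds form: C9-C2 and O7-C6. That links the two ends of the nitrone to the two alkyne carbons. C9-N8 drops to a single bond. C2-C6 goes from triple to double, and the furan ring stays on C6. The product has a five-membered ring made of one nitrogen, one oxygen and three carbons, with the phenyl ring still on N8.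

Three things are worth asking of the calculation: how high the climb is, where on the way the transition state sits, and in what order the two new bonds are made. The setting, unless another is named: electronic energy, B3LYP-D3(BJ)/def2-SVP, the gas phase, with a barrier measured from the complex of the two partners. The charges are IAO charges and the bond orders are of Wiberg's kind, in the IAO basis.

Start with the gap between C9 and C2 and the gap between O7 and C6, the two places where the new bonds go. Once 2% of the stretch of the path in which the bonds change lies behind, the electronic energy at B3LYP-D3(BJ)/def2-SVP in the gas phase has come to 9.0 kcal/mol above the complex of the two partners; C9-C2 measures 2.64 Å (bond order 0.07), O7-C6 measures 2.65 Å (0.05).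

Where does the transition state lie? 31% of the stretch of the path in which the bonds change lies before the transition state. And how far have the bond changes come there? Judged by how far the bond changes have come at the transition state, 26% on average (under 40% early, over 60% late), the transition state is early; the per cent of the stretch says where it lies on the way, which is another measure. How high is that pass? The computed climb is a 14.5 kcal/mol barrier above the complex of the two partners, in electronic energy at B3LYP-D3(BJ)/def2-SVP in the gas phase. A second method on the same geometry gives a 17.9 kcal/mol barrier above the complex of the two partners, in electronic energy at ωB97M-V/def2-TZVP//B3LYP-D3(BJ)/def2-SVP in the gas phase.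

Which of the two new bonds has come further at that point? C9-C2 is further along than O7-C6 at the transition state. Do C9-C2 and O7-C6 change together or one after the other? Along the path C9-C2 changes before O7-C6. Where on the stretch does each bond reach the middle of its change? C9-C2 has made half of its change by 39% of the stretch of the path in which the bonds change, and O7-C6 has made half of its change by 65% of that stretch.

Back to C9 and C2, and to O7 and C6, on the way down from the transition state. Once 75% of the stretch of the path in which the bonds change lies behind, the electronic energy at B3LYP-D3(BJ)/def2-SVP in the gas phase has come to 11.9 kcal/mol below the complex of the two partners; C9-C2 measures 1.57 Å (bond order 0.94), O7-C6 measures 1.87 Å (0.64). From the point at 75% of that stretch the energy has 33.2 kcal/mol yet to fall to the minimum at the product end of the path. For the step there is a reaction energy that comes to -45.1 kcal/mol between the minima at the two ends of the path, in electronic energy at B3LYP-D3(BJ)/def2-SVP in the gas phase.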